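The bonds to be made and broken stand in the reaction as drawn, `C[N+:6](C)([C@@H:1](C1CCC1)[CH:3]=[CH2:7])[O-:4]>>C[N:6](C)[O:4][CH2:7]/[CH:3]=[CH:1]/C1CCC1`: C7-O4 forms and C1-N6 breaks. As drawn, from left to right, this step is a [2,3]-Meisenheimer rearrangement of an allylic amine oxide. In the reactant, N6 carries two methyl groups, O4 and C1, and bears a formal positive charge, while O4 bears a formal negative charge. C1 holds the four-membered carbon ring and the vinyl group made up of C3 and C7. O4 stays bonded to N6 in the product, and its new partner is the terminal methylene carbon C7 of that vinyl group. C7-C3 drops to a single bond and C3-C1 rises to a double bond.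

The saddle point and the minima on both sides were optimised at B3LYP-D3(BJ)/def2-SVP, and every other level here is a single point on those geometries. What does each change of level do to the barrier? How high is the barrier at each level? What reaction energy does each level give? The level is B3LYP-D3(BJ)/def2-SVP in the gas phase, the energies are given in electronic energy and a barrier is counted from the reactant at its lowest located minimum, unless something else is named.

A change of basis set alone comes first: with B3LYP-D3(BJ)/def2-SVP as the reference, B3LYP-D3(BJ)/def2-TZVP//B3LYP-D3(BJ)/def2-SVP gives a barrier, counted from the reactant at its lowest located minimum, that is 1.6 kcal/mol higher, in electronic energy in the gas phase. A change of functional with the basis set kept is the second case: with B3LYP-D3(BJ)/def2-SVP as the reference, PBE0-D3(BJ)/def2-SVP//B3LYP-D3(BJ)/def2-SVP gives a barrier, counted from the reactant at its lowest located minimum, that is 3.0 kcal/mol higher, in electronic energy in the gas phase. Changing functional and basis set at once makes the third: with B3LYP-D3(BJ)/def2-SVP as the reference, PBE0-D3(BJ)/def2-TZVP//B3LYP-D3(BJ)/def2-SVP gives a barrier, counted from the reactant at its lowest located minimum, that is 5.0 kcal/mol higher, in electronic energy in the gas phase. Two further levels complete the set. For the first of them, with B3LYP-D3(BJ)/def2-SVP as the reference, ωB97M-V/def2-TZVP//B3LYP-D3(BJ)/def2-SVP gives a barrier, counted from the reactant at its lowest located minimum, that is 10.7 kcal/mol higher, in electronic energy in the gas phase. For the second, with B3LYP-D3(BJ)/def2-SVP as the reference, ωB97X-D/def2-TZVP//B3LYP-D3(BJ)/def2-SVP gives a barrier, counted from the reactant at its lowest located minimum, that is 8.3 kcal/mol higher, in electronic energy in the gas phase.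

The barriers themselves come next, in the same order of levels. With the saddle point and the minima on both sides kept as optimised at B3LYP-D3(BJ)/def2-SVP, the barrier in electronic energy above the reactant at its lowest located minimum in the gas phase comes to 10.6 kcal/mol at B3LYP-D3(BJ)/def2-SVP, 12.2 kcal/mol at B3LYP-D3(BJ)/def2-TZVP, 13.6 kcal/mol at PBE0-D3(BJ)/def2-SVP, 15.6 kcal/mol at PBE0-D3(BJ)/def2-TZVP, 21.3 kcal/mol at ωB97M-V/def2-TZVP and 18.9 kcal/mol at ωB97X-D/def2-TZVP.

The other end of the path is the product `C[N:6](C)[O:4][CH2:7]/[CH:3]=[CH:1]/C1CCC1`, which is drawn with no formal charge and with its carbon-carbon double bond between C3 and C1. For the reference level, the step carries a reaction energy of -16.2 kcal/mol in electronic energy between the reactant and the product, each at its lowest located minimum at B3LYP-D3(BJ)/def2-SVP in the gas phase. The change of basis set alone brings a reaction energy of -13.6 kcal/mol in electronic energy between the reactant and the product, each at its lowest located minimum at B3LYP-D3(BJ)/def2-TZVP//B3LYP-D3(BJ)/def2-SVP in the gas phase. The second functional brings a reaction energy of -15.7 kcal/mol in electronic energy between the reactant and the product, each at its lowest located minimum at PBE0-D3(BJ)/def2-SVP//B3LYP-D3(BJ)/def2-SVP in the gas phase, and with its other basis set comes a reaction energy of -13.1 kcal/mol in electronic energy between the reactant and the product, each at its lowest located minimum at PBE0-D3(BJ)/def2-TZVP//B3LYP-D3(BJ)/def2-SVP in the gas phase. The remaining two levels bring a reaction energy of -12.4 kcal/mol in electronic energy between the reactant and the product, each at its lowest located minimum at ωB97M-V/def2-TZVP//B3LYP-D3(BJ)/def2-SVP in the gas phase and a reaction energy of -13.0 kcal/mol in electronic energy between the reactant and the product, each at its lowest located minimum at ωB97X-D/def2-TZVP//B3LYP-D3(BJ)/def2-SVP in the gas phase.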